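I start with the bonds in `CS[c:9]1o[cH:3][cH:1][cH:4]1.C1COC([CH:6]=[O:8])O1>>CS[C@@:9]12O[C@@H:3]([CH:1]=[CH:4]1)[O:8][C@H:6]2C1OCCO1`. C9-C6 has to form. C3-O8 has to form. That makes two new bonds, and nothing breaks as drawn. C6-O8 drops to a single bond. C9-C4 drops to a single bond, and so does C1-C3. C4-C1 rises to a double bond. C9 carries the methylthio group. C3 is the other carbon bonded to the ring oxygen, and that oxygen keeps both of its bonds. C6 is the carbonyl carbon, and it carries a ring of five atoms holding two oxygens.

The step drawn here, read from left to right, is a hetero-Diels-Alder reaction of a diene with a heterodienophile.

I turn to the saddle point now. There the reacting atoms form a ring of six atoms, and the shape is endo. The saddle point and the minima on both sides were optimised at B3LYP-D3(BJ)/def2-SVP in the gas phase. Every other level here is a single point on those structures.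

I have two questions. What does leaving that level do to the barrier, level by level? And what does each level give for the barrier itself? I take the shifts, then the barriers. One convention comes in here: unless the sentence names something else, read every energy as electronic energy at B3LYP-D3(BJ)/def2-SVP in the gas phase and every barrier as measured from the separated molecules.

The level of the geometry carries a dispersion term. I look at that term. At B3LYP-D3(BJ)/def2-SVP, in electronic energy, the D3(BJ) dispersion term lowers the barrier, counted from the separated molecules, by 10.2 kcal/mol. Next I change to the remaining level. In electronic energy in the gas phase, the change from B3LYP-D3(BJ)/def2-SVP to ωB97X-D/def2-SVP//B3LYP-D3(BJ)/def2-SVP raises the barrier, counted from the separated molecules, by 1.6 kcal/mol.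

I have the shifts. I write the barriers down in the same order. For this saddle point, one set of structures, the saddle point and the minima on both sides as optimised at B3LYP-D3(BJ)/def2-SVP, gives a barrier in electronic energy above the separated molecules in the gas phase of 18.1 kcal/mol at B3LYP-D3(BJ)/def2-SVP, 28.3 kcal/mol at B3LYP/def2-SVP and 19.7 kcal/mol at ωB97X-D/def2-SVP.

The two ends of the step are still open. How do they compare in energy? The calculation gives a reaction energy of -0.7 kcal/mol at B3LYP-D3(BJ)/def2-SVP in the gas phase, in electronic energy, between the separate, relaxed molecules of the two sides. Beside it I set a reaction energy of 9.1 kcal/mol at B3LYP/def2-SVP//B3LYP-D3(BJ)/def2-SVP in the gas phase, in electronic energy, between the separate, relaxed molecules of the two sides. I finish with a reaction energy of -4.5 kcal/mol at ωB97X-D/def2-SVP//B3LYP-D3(BJ)/def2-SVP in the gas phase, in electronic energy, between the separate, relaxed molecules of the two sides.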